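In `CC(C)[c:2]1nc[cH:4][n:1][n:3]1.c1coc([C:7]#[CH:8])c1>>CC(C)[c:2]1nc[cH:4][cH:8][c:7]1-c1ccco1.[N:1]#[N:3]`, the bonds to be made are C2-C7 and C4-C8, and the bonds to be broken are C2-N3 and N1-C4. In the ring of `CC(C)[c:2]1nc[cH:4][n:1][n:3]1`, N1 and N3 are neighbours, C2 is bonded to N3 and C4 to N1. C2 carries the isopropyl group; in `[CH:8]#[C:7]c1ccco1`, C7 carries the furan ring and C8 carries a hydrogen. N1 and N3 leave as `N#N`, and the ring that remains in `CC(C)c1ncccc1-c1ccco1` has the isopropyl group and the furan ring on neighbouring carbons. Does the path stop anywhere between these structures? How high is its saddle point, and how does that height depend on the kind of energy and on the level of theory?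

As drawn, from left to right, this step is a Diels-Alder reaction of a triazine or pyridazine with an alkyne in which dinitrogen leaves in the same kinetic step. From the saddle point the path followed at this level leads down to the aromatic ring and dinitrogen and passes the bicyclic adduct's geometry without stopping at a minimum.

Here the level is ωB97M-V/def2-TZVP//B3LYP-D3(BJ)/def2-SVP in the gas phase, energies are told in electronic energy and a barrier is measured from the separated molecules, save where something else is named. The saddle point stands at a barrier that comes to 26.3 kcal/mol in electronic energy above the separated molecules at ωB97M-V/def2-TZVP//B3LYP-D3(BJ)/def2-SVP in the gas phase. Zero-point energy is the next term to enter, and with it the saddle point lies at a barrier that comes to 27.0 kcal/mol in electronic energy with zero-point energy above the separated molecules at ωB97M-V/def2-TZVP//B3LYP-D3(BJ)/def2-SVP in the gas phase. The enthalpy of activation is the difference in enthalpy between the saddle point and the separated molecules. Enthalpy places the saddle point at a barrier that comes to 26.5 kcal/mol in enthalpy above the separated molecules at ωB97M-V/def2-TZVP//B3LYP-D3(BJ)/def2-SVP in the gas phase. Beside the bare electronic energy, the barrier, counted from the separated molecules, moves by 0.2 kcal/mol when enthalpy takes the place of electronic energy at B3LYP-D3(BJ)/def2-SVP in the gas phase: the two values count as about the same. Free energy comes next, with a barrier that comes to 40.4 kcal/mol in free energy (harmonic, 1 atm) above the separated molecules at ωB97M-V/def2-TZVP//B3LYP-D3(BJ)/def2-SVP in the gas phase. Beside the bare electronic energy again, the barrier, counted from the separated molecules, rises by 14.1 kcal/mol when free energy (harmonic, 1 atm) takes the place of electronic energy at B3LYP-D3(BJ)/def2-SVP in the gas phase. The treatment of low modes then gives a barrier that comes to 41.1 kcal/mol in free energy (low modes after Grimme, 1 atm) above the separated molecules at ωB97M-V/def2-TZVP//B3LYP-D3(BJ)/def2-SVP in the gas phase. The standard state is the last setting to vary, and the harmonic treatment there gives a barrier that comes to 38.5 kcal/mol in free energy (harmonic, 1 M) above the separated molecules at ωB97M-V/def2-TZVP//B3LYP-D3(BJ)/def2-SVP in the gas phase. With the low modes treated as before, the figure is a barrier that comes to 39.2 kcal/mol in free energy (low modes after Grimme, 1 M) above the separated molecules at ωB97M-V/def2-TZVP//B3LYP-D3(BJ)/def2-SVP in the gas phase. For this last pair of settings, the barrier, counted from the separated molecules, rises by 12.9 kcal/mol when free energy (low modes after Grimme, 1 M) takes the place of electronic energy at B3LYP-D3(BJ)/def2-SVP in the gas phase.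

What happens to the climb when the geometries stay and only the single-point method changes? Keeping the structures of the saddle point and of the minima on both sides as B3LYP-D3(BJ)/def2-SVP gave them, the barrier in electronic energy above the separated molecules in the gas phase is 18.9 kcal/mol at B3LYP-D3(BJ)/def2-SVP, 24.3 kcal/mol at M06-2X/6-311+G(d,p), 22.7 kcal/mol at M06-2X/6-31G(d), 25.1 kcal/mol at ωB97X-D/6-311+G(d,p) and 26.3 kcal/mol at ωB97M-V/def2-TZVP. Set against the geometry's own level, going from B3LYP-D3(BJ)/def2-SVP to M06-2X/6-31G(d)//B3LYP-D3(BJ)/def2-SVP, in electronic energy in the gas phase, raises the barrier, counted from the separated molecules, by 3.8 kcal/mol. In the same comparison, going from B3LYP-D3(BJ)/def2-SVP to M06-2X/6-311+G(d,p)//B3LYP-D3(BJ)/def2-SVP, in electronic energy in the gas phase, raises the barrier, counted from the separated molecules, by 5.4 kcal/mol. Last, going from B3LYP-D3(BJ)/def2-SVP to ωB97X-D/6-311+G(d,p)//B3LYP-D3(BJ)/def2-SVP, in electronic energy in the gas phase, raises the barrier, counted from the separated molecules, by 6.2 kcal/mol.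

Where does the step lead? The path ends at a -95.7 kcal/mol reaction energy in electronic energy between the minima at the two ends of the path at ωB97M-V/def2-TZVP//B3LYP-D3(BJ)/def2-SVP in the gas phase. The geometry's own level gives a -92.5 kcal/mol reaction energy in electronic energy between the minima at the two ends of the path at B3LYP-D3(BJ)/def2-SVP in the gas phase.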